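`CC[C:5]#[N+:8][O-:6].O=C1C=C(Cl)C(=O)[CH:3]=[CH:4]1`

Five atoms make up the ring in which the bonds change, C5, N8 and O6 of one molecule and C3 and C4 of the other: `CC[C:5]#[N+:8][O-:6].O=C1C=C(Cl)C(=O)[CH:3]=[CH:4]1>>CC[C:5]1=[N:8][O:6][C@@H:3]2C(=O)C(Cl)=CC(=O)[C@H:4]12`. The first molecule is propanenitrile oxide. An ethyl group stands on C5, which is triply bonded to N8; N8 carries a formal positive charge, and O6, bonded to N8, carries a formal negative charge. The second molecule is a chlorinated benzoquinone, a ring of six carbons with two carbonyl groups. C3 and C4 are joined by a ring double bond, each bears one hydrogen, and each is bonded to a carbonyl carbon. The chlorine stands on the other ring double bond, on the carbon next to the carbonyl carbon that is bonded to C3. Two bonds form: C5-C4 joins the ethyl-bearing carbon to the quinone ring, and O6-C3 joins the oxygen to that ring. C5-N8, a triple bond in the reactant, is a double bond in the product, and C4-C3 drops to a single bond, shared by the new five-membered ring and the six-membered carbon ring.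

The numbers of 34 reactions of our own computing, each, as drawn, a 1,3-dipolar cycloaddition of a nitrile oxide to an alkene, stand together on a card (a summary in numbers, counted over reactions of one class) of this reaction's class; they all pair a nitrile oxide with a 2-substituted 1,4-benzoquinone; they have 13 to 14 non-hydrogen atoms in all. Measured from the separated molecules, every barrier here is an electronic energy at ωB97M-V/def2-TZVP//B3LYP-D3(BJ)/def2-SVP in the gas phase. Eight of ten barriers of the card lie between 6.2 kcal/mol and 13.3 kcal/mol; the median is 8.0 kcal/mol. As an estimate for a member left out, the median of the others has a mean absolute error of 2.2 kcal/mol; for 62% of the members it lies within two kcal/mol. Estimated from the other members alone, this reaction's barrier is 8.0 kcal/mol. The calculation on this reaction itself puts the barrier at 6.8 kcal/mol. Against the card's middle eight tenths this barrier lies inside the span. The estimate missed by 1.2 kcal/mol, too high; that is smaller than the card's mean error of 2.2 kcal/mol. At the saddle point, C5-C4: between 2.12 Å and 2.22 Å in eight of ten of the card's reactions, 2.17 Å by the card's estimate, 2.13 Å in the calculation; O6-C3: between 2.21 Å and 2.40 Å in eight of ten of the card's reactions, 2.29 Å by the card's estimate, 2.23 Å in the calculation.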